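What comes first to mind on seeing `CO[C@@H:4]([CH:7]=[CH2:2])[C@@H:8](C(F)(F)F)[CH:1]=[CH2:3]>>CO/[CH:4]=[CH:7]\[CH2:2][CH2:3]/[CH:1]=[CH:8]/C(F)(F)F`?

The step drawn here, read from left to right, is a Cope rearrangement.

The forecaster pictured the two allyl fragments lying eclipsed above one another. It reasoned that the aligned p orbitals at the middle carbons would repel each other. It also expected eclipsing of the substituents to add to the cost of that arrangement.

What exactly changes in the drawing? C4 carries the methoxy group and C8 carries the trifluoromethyl group, and these two carbons are joined by the bond that breaks. C4-C8 breaks and C2-C3 forms. C7-C4 and C8-C1 rise to double bonds, and C2-C7 and C1-C3 drop to single bonds. In the product the methoxy group stands on the C4-C7 double bond, and the trifluoromethyl group stands on the C8-C1 double bond. At the saddle point the reacting atoms form a ring of six, and they lie roughly as in the boat form of cyclohexane.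

How high should the barrier be? The forecaster reasoned that the methoxy group would act as a strong donor. It expected that group to stabilize the partial positive or radical character developing at C4. That should lower the barrier relative to the parent diene in the boat arrangement.

How far apart should the reacting carbons be at the saddle point? The forecaster argued that the same group would lengthen the breaking bond. It thought that the trifluoromethyl group would slightly weaken that bond by polarization. The forming bond should still be long at that point.

What should the transition state look like? The forecaster expected both new alkenes to be stabilized, which should make the step clearly exergonic. Such a step should pull the transition state somewhat toward the reactant side. The forecaster reasoned that a shift of this kind would stay essentially balanced in bond making and breaking, and it concluded that the transition state would be central.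

The first question goes to the energy. Unless something else is named, barriers are counted from the reactant at its lowest located minimum and given in free energy (low modes after Grimme, 1 M), in the gas phase, at ωB97M-V/def2-TZVP//B3LYP-D3(BJ)/def2-SVP.

For the boat path the calculation arrives at a barrier that comes to 40.9 kcal/mol above the reactant at its lowest located minimum, in free energy (low modes after Grimme, 1 M) at ωB97M-V/def2-TZVP//B3LYP-D3(BJ)/def2-SVP in the gas phase. The blind forecast of 37.0 kcal/mol for the barrier in free energy (low modes after Grimme, 1 M) above the reactant at its lowest located minimum at ωB97M-V/def2-TZVP//B3LYP-D3(BJ)/def2-SVP in the gas phase lies 3.9 kcal/mol under the calculated value. Over the whole step the balance is a reaction energy of -4.7 kcal/mol between the reactant and the product, each at its lowest located minimum, in free energy (low modes after Grimme, 1 M) at ωB97M-V/def2-TZVP//B3LYP-D3(BJ)/def2-SVP in the gas phase.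

Next come the two distances. The optimised reactant has C4-C8 at 1.57 Å at the reactant end of the path, and the saddle point itself brings C4-C8 at 2.32 Å at the transition state. The forecast of 2.15 Å for C4-C8 is 0.17 Å shorter than the calculated value.

On the other side of the ring, the optimised product has C2-C3 at 1.54 Å at the product end of the path. The saddle point brings C2-C3 at 2.39 Å at the transition state. The forecast of 2.25 Å for C2-C3 is 0.14 Å shorter than the calculated value and counts as a hit. Set side by side, C4-C8 at the transition state, 2.32 Å, is shorter than C2-C3, 2.39 Å.

How far has each bond come on the way across? Bond orders are Wiberg bond orders in the IAO basis and charges are IAO charges, at B3LYP-D3(BJ)/def2-SVP. The saddle point shows a bond order of 0.29 for C2-C3 at the transition state and a bond order of 0.32 for C4-C8. The two bonds on their way to double bonds stand at a bond order of 1.37 for C7-C4 and a bond order of 1.41 for C8-C1. The two on their way to single bonds stand at a bond order of 1.54 for C2-C7 and a bond order of 1.55 for C1-C3.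

C2-C3 has made 30% of its change in bond order, and C4-C8 has made 66% of its change in bond order. C4-C8 is further along than C2-C3 at the transition state. The path runs in one stage. The two forming and breaking bonds have made 48% of their change in bond order on average at the transition state. The blind forecast that the transition state would be central holds: this is a central transition state.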